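`Clc1ccc(-[c:2]2ccc[c:8]([O:6][CH2:7][CH:9]=[CH2:11])[cH:4]2)cc1>>Clc1ccc([C:2]2=CC=C[C:8](=[O:6])[C@H:4]2[CH2:11][CH:9]=[CH2:7])cc1`

`c1c[cH:2][c:3](C2CC2)[cH:4][c:8]1[O:6][CH2:7][CH:9]=[CH2:11]>>C1=C[CH:2]=[C:3](C2CC2)[C@@H:4]([CH2:11][CH:9]=[CH2:7])[C:8]1=[O:6]`

One class holds both reactions shown: taken from left to right as drawn, either one is a Claisen-type [3,3]-sigmatropic rearrangement of an allyl vinyl or allyl aryl ether, sulfide or amine.

The one change between the two structures: a 4-chlorophenyl group in the 4-chlorophenyl member stands where the cyclopropyl member has a cyclopropyl group. On the left-hand side each member is an aryl allyl ether: ring carbon C8 carries O6, O6 carries the methylene C7, and C7 is joined to C9, which is double-bonded to the terminal C11. On the right-hand side each member is a six-membered ring ketone. There O6 is the carbonyl oxygen on C8, and its neighbour C4 carries one hydrogen and the allyl chain, bound through C11, with the double bond now between C7 and C9 at the chain end. The right-hand side has C4-C11, which forms, and lacks O6-C7, which breaks. C8-O6 and C7-C9 each rise to a double bond; C9-C11 and C4-C8 each drop to a single bond. The ring bond from C4 to the group-bearing carbon, C2-C4 in the 4-chlorophenyl member and C3-C4 in the cyclopropyl member, drops to a single bond; in the cyclopropyl member C2-C3 rises to a double bond. The changed group stands on that same carbon on both sides: C2 in the 4-chlorophenyl member, C3 in the cyclopropyl member. That carbon is next to C4, where the new bond forms, and C4 lies between it and C8.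

The structures of reactants and products were optimised once, at B3LYP-D3(BJ)/def2-SVP, and their harmonic frequencies come from that level too; which member has the lower, that is the more negative, reaction energy is said only for differences above 1.0 kcal/mol; both reaction energies are defined alike: the difference between the reactant and the product, each at its lowest located minimum, with the left-hand side subtracted; neither the level nor the medium changes: each number is a reaction energy at B3LYP-D3(BJ)/def2-SVP in the gas phase; free energy is meant at 298.15 K, with each molecule as an ideal gas at 1 atm.

In electronic energy the 4-chlorophenyl member shows a reaction energy of 9.5 kcal/mol, the cyclopropyl member one of 10.4 kcal/mol; with a difference of 0.9 kcal/mol no lower member is named.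

For the reaction energy in free energy the calculation returns 8.5 kcal/mol for the 4-chlorophenyl member and 9.7 kcal/mol for the cyclopropyl member; the two differ by 1.2 kcal/mol, with the 4-chlorophenyl member the lower.

The difference, the cyclopropyl member's reaction energy less the 4-chlorophenyl member's, is what a formal exchange would cost or give: the cyclopropyl member's reaction forwards together with the 4-chlorophenyl member's backwards.

On going from electronic energy to free energy the reaction energy of the 4-chlorophenyl member shifts by -1.0 kcal/mol, the one of the cyclopropyl member by -0.7 kcal/mol; with its sign, the difference is +0.9 kcal/mol before and +1.2 kcal/mol after the change, 0.3 kcal/mol apart.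

Within the class (1,477 counted pairs from 1,515 reactions), a pair's difference changes by a median of 0.6 kcal/mol, against 0.7 kcal/mol for a reaction energy alone, both as sizes; in eight pairs out of ten the change is 1.2 kcal/mol or less; 1,083 pairs can be ranked in electronic energy, and in free energy the ranking is unchanged in 939, reversed in none and lost, as too close, in 144; this pair was itself counted.

On a further pair from this class, the difference in electronic energy serves as the estimate in free energy, to within 1.2 kcal/mol eight times out of ten; in 939 of the 1,083 ranked pairs the lower member stays the same; one reaction energy alone shifts by 0.7 kcal/mol in the median, more than the 0.6 kcal/mol of a difference but short of double; whether the harmonic treatment is right in itself, these counts do not say.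

Held against that rule, this pair's difference changes by 0.3 kcal/mol, within the rule's 1.2 kcal/mol; in electronic energy no lower member can be named, while in free energy the 4-chlorophenyl member lies lower.

How often such an estimate holds was counted on some computed cases of the class; for further cases it may hold less often.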